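Take the step as you see it drawn, `Fc1cc(F)cc([C:9]2=[CH:7][C@@H:11]3[CH:8]=[CH:3][C@H:5]2[CH2:4][CH2:1]3)c1>>Fc1cc(F)cc(-[c:9]2[cH:7][cH:11][cH:8][cH:3][cH:5]2)c1.[CH2:4]=[CH2:1]`, and begin with what sits at the reacting atoms. C11 and C5 each carry one hydrogen, and C9, bonded to C5, carries a phenyl ring with two fluorines, both meta to C9. As drawn, from left to right, this step is a retro-Diels-Alder loss of an alkene from a bicyclooctadiene to an arene.

What is the molecule on the left? C5 and C11 are its two bridgeheads, and three bridges of two carbons join them: C9 and C7, linked by a double bond; C3 and C8, linked by a double bond as well; and C4 and C1, a pair of methylene carbons linked by a single bond. C7, C3 and C8 each bear one hydrogen, and the fluorinated ring on C9 is the one substituent on this skeleton.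

And on the right? You have two molecules: a difluorobiphenyl and ethene.

Which bonds are gone? There are two, C11-C1 and C5-C4, the single bonds that tie the methylene pair to the bridgeheads. What is new? C4 and C1 leave as ethene, and C4-C1 rises to a double bond. C9, C7, C11, C8, C3 and C5 make up the new benzene ring of the biphenyl, with C9 as its carbon bonded to the fluorinated ring. Around that ring, C11-C7, C11-C8, C9-C5 and C5-C3, single on the left, gain double-bond character. C7-C9 and C3-C8, double on the left, are drawn on the right as bonds of the benzene ring.

A reaction energy is the difference between the separate, relaxed molecules of the two sides; the comparison is of electronic energies in the gas phase; one set of geometries, optimised at B3LYP-D3(BJ)/def2-SVP, serves both levels. This step's reaction energy reads -1.6 kcal/mol at B3LYP-D3(BJ)/def2-SVP and 1.7 kcal/mol at ωB97M-V/def2-TZVP: a shift of +3.3 kcal/mol; the two levels give the reaction energy opposite signs. Over 149 counted steps of this class, the median shift is +3.6 kcal/mol and eight of ten fall between +2.4 kcal/mol and +5.3 kcal/mol; this step is among those counted and lies inside that span. With a further step of this class in hand, the reaction energy at ωB97M-V/def2-TZVP is estimated as the one at B3LYP-D3(BJ)/def2-SVP plus 3.6 kcal/mol, give or take 1.7 kcal/mol, as far as that span reaches from the median; it is the shift's spread that the margin measures: how near either level comes to the true value is another matter. Worked on this step, -1.6 kcal/mol plus 3.6 kcal/mol makes 2.0 kcal/mol; the value computed at ωB97M-V/def2-TZVP is 1.7 kcal/mol, 0.3 kcal/mol away, inside the margin.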